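Start with what sits on the reacting atoms: `Fc1ccc([N:3]=[N+:7]=[N-:5])cc1.C[C:6]#[C:2]c1ccoc1>>C[c:6]1[n:3](-c2ccc(F)cc2)[n:7][n:5][c:2]1-c1ccoc1`. N3 carries the para-fluorophenyl group, and N7 links it to the terminal N5. On the alkyne, C6 carries a methyl group and C2 carries the furan ring. Which bonds must form? N3-C6 forms and N5-C2 forms, so the aryl-bearing nitrogen ends up on the methyl carbon and the terminal nitrogen on the furan-bearing carbon. In the product, N3, N7, N5, C2 and C6 make up one ring. The step drawn here, read from left to right, is a 1,3-dipolar cycloaddition of an azide to an alkyne.

How high should the climb be? The forecaster reasoned that both alkyne ends carry substituents that must bend out of the way. An internal alkyne should react more sluggishly than a terminal one. The forecaster expected a barrier clearly above that of a terminal partner. And the energy released? The forecaster expected a strongly exothermic step. It reasoned that pi bonds of the alkyne and the azide would be traded for two new sigma bonds and an aromatic ring. It reasoned that the furan and aryl groups would lose some conjugation with the former triple bond, mistakenly in the case of the aryl group, which sits on the azide and was never conjugated with that bond. That loss should trim the release a little.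

So what does the calculation say? The level is ωB97M-V/def2-TZVP//B3LYP-D3(BJ)/def2-SVP in the gas phase, the energies are given in electronic energy and a barrier is counted from the separated molecules, unless something else is named. The climb comes out as a 21.3 kcal/mol barrier at ωB97M-V/def2-TZVP//B3LYP-D3(BJ)/def2-SVP in the gas phase, in electronic energy, above the separated molecules. The blind forecast of 25.0 kcal/mol for the barrier in electronic energy above the separated molecules at ωB97M-V/def2-TZVP//B3LYP-D3(BJ)/def2-SVP in the gas phase came out 3.7 kcal/mol too high.

But is that the barrier? It is one of several correct numbers for one saddle point, so you should walk through the kinds of energy in turn. With zero-point energy you arrive at a 22.0 kcal/mol barrier at ωB97M-V/def2-TZVP//B3LYP-D3(BJ)/def2-SVP in the gas phase, in electronic energy with zero-point energy, above the separated molecules. The enthalpy of activation is the heat taken up at constant pressure in going from the separated molecules to the saddle point. That quantity stands at a 21.7 kcal/mol barrier at ωB97M-V/def2-TZVP//B3LYP-D3(BJ)/def2-SVP in the gas phase, in enthalpy, above the separated molecules. Free energy is next, and here the saddle point sits at a 34.6 kcal/mol barrier at ωB97M-V/def2-TZVP//B3LYP-D3(BJ)/def2-SVP in the gas phase, in free energy (harmonic, 1 atm), above the separated molecules. Switching the treatment of the low modes gives a 36.0 kcal/mol barrier at ωB97M-V/def2-TZVP//B3LYP-D3(BJ)/def2-SVP in the gas phase, in free energy (low modes after Grimme, 1 atm), above the separated molecules. What about the standard state? The harmonic free energy then stands at a 32.7 kcal/mol barrier at ωB97M-V/def2-TZVP//B3LYP-D3(BJ)/def2-SVP in the gas phase, in free energy (harmonic, 1 M), above the separated molecules. The treatment of the low modes arrives at a 34.1 kcal/mol barrier at ωB97M-V/def2-TZVP//B3LYP-D3(BJ)/def2-SVP in the gas phase, in free energy (low modes after Grimme, 1 M), above the separated molecules.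

Now keep the geometries and vary the method. One set of structures, the saddle point and the minima on both sides as optimised at B3LYP-D3(BJ)/def2-SVP, gives a barrier in electronic energy above the separated molecules in the gas phase of 15.7 kcal/mol at B3LYP-D3(BJ)/def2-SVP, 19.2 kcal/mol at B3LYP-D3(BJ)/def2-TZVP, 16.1 kcal/mol at PBE0-D3(BJ)/def2-SVP, 21.0 kcal/mol at ωB97X-D/6-311+G(d,p) and 21.3 kcal/mol at ωB97M-V/def2-TZVP. Measure each against the level of the geometry. To begin with, set against B3LYP-D3(BJ)/def2-SVP, B3LYP-D3(BJ)/def2-TZVP//B3LYP-D3(BJ)/def2-SVP raises the barrier, counted from the separated molecules, by 3.5 kcal/mol; both barriers are in electronic energy in the gas phase. Next, set against B3LYP-D3(BJ)/def2-SVP, PBE0-D3(BJ)/def2-SVP//B3LYP-D3(BJ)/def2-SVP moves the barrier, counted from the separated molecules, by 0.4 kcal/mol: the two values count as about the same; both barriers are in electronic energy in the gas phase. Then, set against B3LYP-D3(BJ)/def2-SVP, ωB97X-D/6-311+G(d,p)//B3LYP-D3(BJ)/def2-SVP raises the barrier, counted from the separated molecules, by 5.3 kcal/mol; both barriers are in electronic energy in the gas phase.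

What about a continuum around the molecules? For the polar case, the barrier, counted from the separated molecules, rises by 1.7 kcal/mol on the way from the gas phase into a conductor-like polarizable continuum model of acetonitrile, at B3LYP-D3(BJ)/def2-SVP, in electronic energy. For the other medium, the barrier, counted from the separated molecules, moves by 0.4 kcal/mol on the way from the gas phase into the SMD (solvation model based on density) continuum model of toluene, at B3LYP-D3(BJ)/def2-SVP, in electronic energy: the two values count as about the same.

Where does the step lead? The path ends with a -64.7 kcal/mol reaction energy at ωB97M-V/def2-TZVP//B3LYP-D3(BJ)/def2-SVP in the gas phase, in electronic energy, between the minima at the two ends of the path. The geometry's level gives a -61.1 kcal/mol reaction energy at B3LYP-D3(BJ)/def2-SVP in the gas phase, in electronic energy, between the minima at the two ends of the path. The separate molecules give a -70.8 kcal/mol reaction energy at ωB97M-V/def2-TZVP//B3LYP-D3(BJ)/def2-SVP in the gas phase, in electronic energy, between the separate, relaxed molecules of the two sides. The blind forecast of -55.0 kcal/mol for the reaction energy in electronic energy between the separate, relaxed molecules of the two sides at ωB97M-V/def2-TZVP//B3LYP-D3(BJ)/def2-SVP in the gas phase came out 15.8 kcal/mol too high.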